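What sits at the reacting atoms of `N#CC[C:4]#[N+:2][S-:8].C[CH:5]=[O:9]>>C[C@H:5]1[C:4](CC#N)=[N:2][S:8][O:9]1`? On C4 you find a methylene group carrying a cyano group, and on C5 a methyl group and a hydrogen.

The step drawn here, read from left to right, is a 1,3-dipolar cycloaddition of a nitrile sulfide to a carbonyl group. This way round is one of two ways in which these two partners could add; calculation alone does not settle which way such partners take in an experiment.

What are the two molecules? On the left you have the nitrile sulfide, where C4 is triple-bonded to N2, N2 bears a formal plus charge, and S8 on N2 bears a formal minus charge. Its partner is acetaldehyde, with C5 double-bonded to O9. Which bonds change? C4-C5 forms and S8-O9 forms, while C4-N2 drops to a double bond and C5-O9 drops to a single bond. What do you get? A five-membered ring runs C5, C4, N2, S8, O9 and back to C5, and it carries no formal charges. C5 is now a stereocentre, drawn with a single configuration.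

The zero of every barrier is the separated molecules; all barriers rest on electronic energies from B3LYP-D3(BJ)/def2-SVP; every structure stays as optimised in the gas phase; a solvent model changes the energy alone. For this step a barrier of 11.9 kcal/mol in the gas phase stands beside one of 15.7 kcal/mol in a conductor-like polarizable continuum model of acetonitrile: the change of medium shifts the barrier by +3.8 kcal/mol. Among the steps counted for the class, 49 in all, the median shift of the barrier is +3.8 kcal/mol; eight of ten lie between +2.1 kcal/mol and +5.4 kcal/mol; this step, itself not counted, lies within that span; like most steps that carry a note of their own, this step was left out of the count. For a further step that belongs to this class, its barrier in the gas phase plus 3.8 kcal/mol stands for the one in the conductor-like model of acetonitrile; the margin on that is 1.7 kcal/mol, the farthest that the span runs from its median; what the margin covers is the shift's spread among the counted steps, not a model's error. For the step at hand, 11.9 kcal/mol plus 3.8 kcal/mol gives 15.7 kcal/mol, the very value computed in the conductor-like model of acetonitrile, to the tenth; had nothing been added, 3.8 kcal/mol would lie between the two.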